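I start with what is drawn. The diene is `N#C[C:3]1=[CH:8]CC[CH:4]=[CH:1]1`, a six-membered ring with a cyano group on C3. C3 is an inner carbon of the diene, next to the end carbon C8. The other end is C4. The partner is `[CH2:7]=[CH:9]C#N` in the cyano member and `[CH2:7]=[CH:9]C=O` in the formyl member. Its methylene end is C7. C9 carries the group that varies. Two bonds must form: C8-C7 and C4-C9. I commit to that. The one change sits directly on C9, an atom that gains a bond.

From these structures the forecaster reasoned that the formyl group would be the stronger acceptor of the two. It thought that the carbonyl would conjugate with the alkene more effectively and polarize C9 more strongly. It expected the carbonyl to have a stabilizing contact with C3 and C1 that a linear cyano group could offer only weakly. The forecaster concluded that the formyl member should have the lower barrier. The forecaster reasoned that the cyano group would still be a competent activator, and it guessed a definite gap between the members.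

For energies, barriers are counted from the separated molecules; unless something else is named they are given in electronic energy, in the gas phase, at ωB97M-V/def2-TZVP//B3LYP-D3(BJ)/def2-SVP. As to the ranking of the two members, the blind forecast that the formyl member would have the lower barrier holds: the barrier in electronic energy above the separated molecules at ωB97M-V/def2-TZVP//B3LYP-D3(BJ)/def2-SVP in the gas phase for the cyano member, 19.5 kcal/mol, is higher than that for the formyl member, 17.5 kcal/mol. The blind forecast of 2.5 kcal/mol for the gap by which the formyl member would lie below the other, both barriers taken in electronic energy above the separated molecules at ωB97M-V/def2-TZVP//B3LYP-D3(BJ)/def2-SVP in the gas phase, came out 0.5 kcal/mol too large, which counts as a hit. Stated from the cyano side, the barrier in electronic energy above the separated molecules at ωB97M-V/def2-TZVP//B3LYP-D3(BJ)/def2-SVP in the gas phase of the cyano member lies 2.0 kcal/mol above that of the formyl member.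

Now I look at each transition state. The group sits on C9. The next bond to ask about is C4-C9. C4-C9 at the transition state of the formyl member, 2.61 Å, is longer than that bond at the transition state of the cyano member, 2.47 Å. I move to the other end of the partner, to C8-C7. C8-C7 at the transition state of the cyano member, 2.11 Å, is longer than that bond at the transition state of the formyl member, 2.06 Å.

Lengths are one thing. Now I want to know how far each bond has come. By bond order is meant the Wiberg bond order in the IAO basis, at B3LYP-D3(BJ)/def2-SVP. I take the formyl member: at the transition state of the formyl member, C4-C9 is less advanced than C8-C7. I take the cyano member: at the transition state of the cyano member, C4-C9 is less advanced than C8-C7. Both forming bonds can be counted as one figure for each member. The mean share of their change in bond order that the two forming bonds have made at the transition state of the formyl member, 33%, and that at the transition state of the cyano member, 34%, are about the same. How evenly do the two bonds change? The synchronicity at the transition state of the cyano member, 0.74, is larger than that at the transition state of the formyl member, 0.61. Where on the path do these saddle points stand? The transition state is early in both members.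

Where does the step end? The reaction energy in electronic energy between the separate, relaxed molecules of the two sides at ωB97M-V/def2-TZVP//B3LYP-D3(BJ)/def2-SVP in the gas phase for the formyl member, -37.9 kcal/mol, is higher than that for the cyano member, -39.4 kcal/mol.

And the C4-C9 distance, does it go with the barrier in this pair?

In this pair the lower barrier in electronic energy above the separated molecules at ωB97M-V/def2-TZVP//B3LYP-D3(BJ)/def2-SVP in the gas phase goes with the longer C4-C9 distance at the transition state.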